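The question is how high the barrier of the step `C[CH2:6][S:8][S@:2](Cc1ccccc1)=[O:9]>>C[CH:6]=[S:8].c1ccc(C[S:2][OH:9])cc1` lies and what its transition state looks like. The forecaster reasoned at once that O9 should take H6 from C6 in a single cyclic arrangement and that S8-S2 should break in the same motion. As drawn, from left to right, this step is a syn elimination of a thiosulfinate over five centres, giving a thiocarbonyl compound and a sulfenic acid. The reactant `C[CH2:6][S:8][S@@:2](=[O:9])Cc1ccccc1` has S2 bonded to O9, to the benzyl group and to S8. S8 is bonded to C6, and C6 carries H6 and the methyl group. As drawn, H6-O9 forms, H6-C6 and S8-S2 break, C6-S8 rises to a double bond and S2-O9 drops to a single bond, giving `CC=S` and `OSCc1ccccc1`.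

The forecaster thought S8-S2 weak and long. It reasoned that this bond should break more readily than a carbon-sulfur bond would in an analogous elimination, and that this should keep the barrier down. The forecaster expected the methyl group on C6 to lower the barrier a little by making H6 a secondary hydrogen. The benzyl group on S2 was thought to stand outside the ring and to help the sulfenic acid modestly. For the transition state the forecaster reasoned that a hydrogen moving inside a cycle should have its bond to carbon stretched substantially, with H6 roughly midway to O9. S8-S2 should also be stretched a good deal by then. The forecaster concluded that a partly moved H6 and a partly broken S8-S2 would put the transition state centrally on the path.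

Now the calculation, bond by bond, beginning with the carbon-hydrogen bond that is lost. The optimised reactant has an H6-C6 distance of 1.10 Å at the reactant end of the path. The saddle point has an H6-C6 distance of 1.39 Å at the transition state. On this bond, the forecast of 1.40 Å for H6-C6 came out 0.01 Å too long, which counts as a hit. The sulfur-sulfur link starts from an S8-S2 distance of 2.22 Å at the reactant end of the path and comes to an S8-S2 distance of 2.59 Å at the transition state. The forecast of 2.60 Å for S8-S2 came out 0.01 Å too long, which counts as a hit. On the oxygen side of the moving hydrogen, the computed structures have an H6-O9 distance of 1.21 Å, set against an H6-O9 distance of 0.97 Å at the product end of the path.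

Distances say where the atoms stand, and bond orders say how much of each bond is left. By bond order is meant the Wiberg bond order in the IAO basis, by charge the IAO charge, at B3LYP-D3(BJ)/def2-SVP. The saddle point carries an H6-O9 bond order of 0.47 at the transition state, with an H6-C6 bond order of 0.41 and an S8-S2 bond order of 0.41. The bond order of H6-C6 at the transition state, 0.41, and that of S8-S2, 0.41, are about the same. The two bonds that link the reacting centres stand beside these with a C6-S8 bond order of 1.38 at the transition state and an S2-O9 bond order of 1.10.

What of the charges on the reacting atoms? For the sulfinyl sulfur the calculation sets S2 with a charge of 0.93 e at the reactant end of the path beside S2 with a charge of 0.64 e at the transition state. For the oxygen on that sulfur the same comparison sets O9 with a charge of -0.79 e at the reactant end of the path beside O9 with a charge of -0.64 e at the transition state. The moving hydrogen appears as H6 with a charge of 0.16 e at the reactant end of the path and as H6 with a charge of 0.25 e at the transition state.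

How far have the bonds come? H6-O9 has covered 54% of the way to its product bond order, and H6-C6 has covered 56% of the way to its product bond order. S8-S2 has covered 50% of the way to its product bond order. H6-C6 and H6-O9 are about equally far along at the transition state, and along the path H6-C6 and H6-O9 change together. The three forming and breaking bonds have made 53% of their change in bond order on average at the transition state, and along the path the bonds change in one stage. The blind forecast that the transition state would be central holds: this is a central transition state.

That leaves the energies. Energies are given in free energy (harmonic, 1 atm) at ωB97M-V/def2-TZVP//B3LYP-D3(BJ)/def2-SVP in the gas phase and a barrier is counted from the minimum at the reactant end of the path, unless something else is named. For the whole step the calculation has a reaction energy of 12.5 kcal/mol at ωB97M-V/def2-TZVP//B3LYP-D3(BJ)/def2-SVP in the gas phase, in free energy (harmonic, 1 atm), between the minima at the two ends of the path. The climb to the saddle point comes out as a 26.5 kcal/mol barrier at ωB97M-V/def2-TZVP//B3LYP-D3(BJ)/def2-SVP in the gas phase, in free energy (harmonic, 1 atm), above the minimum at the reactant end of the path. The blind forecast of 27.0 kcal/mol for the barrier in free energy (harmonic, 1 atm) above the minimum at the reactant end of the path at ωB97M-V/def2-TZVP//B3LYP-D3(BJ)/def2-SVP in the gas phase came out 0.5 kcal/mol too high, which counts as a hit.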